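`C[c:1]1[n:8][n:7](-c2ccccc2)[c:4](=O)[o:9]1>>C[C:1]#[N+:8][N-:7]c1ccccc1.O=[C:4]=[O:9]`

`COC(=O)C[n:7]1[n:8][c:1](C)[o:9][c:4]1=O>>COC(=O)C[N-:7][N+:8]#[C:1]C.O=[C:4]=[O:9]`

The two reactions drawn here belong to one class: read from left to right, each is a loss of carbon dioxide from a 1,3,4-oxadiazol-2(3H)-one to a nitrile imine.

The single change between the two structures is the group on N7: a phenyl ring in the phenyl member, a methylene carrying a methyl ester in the (methoxycarbonyl)methyl member. All other atoms are common to both. Each reactant is a five-membered ring of C1, N8, N7, C4 and O9. C1 bears a methyl group and is drawn with a double bond to N8. C4 bears a carbonyl oxygen outside the ring and stands between N7 and O9. Two ring bonds break in both reactions, C1-O9 and N7-C4, and no bond forms between atoms that were apart. The ring comes apart into two fragments. C4-O9 rises to a double bond, and C1-N8 is drawn as a triple bond in the product. The varied group sits directly on a reacting atom, N7, which loses its bond to C4. The products of both reactions are carbon dioxide, built from C4, O9 and the carbonyl oxygen, and a nitrile imine, an open chain of C1, N8 and N7 with the methyl group on C1, a positive formal charge on N8, a negative one on N7, and the varied group still on N7.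

Electronic energy and the gas phase hold for every barrier here; for either member a barrier is the height above the reactant at its lowest located minimum; both levels are asked on one set of geometries, optimised at B3LYP-D3(BJ)/def2-SVP; two barriers that lie 1.0 kcal/mol or less apart count as too close to call.

At B3LYP-D3(BJ)/def2-SVP one finds a barrier of 54.3 kcal/mol for the phenyl member and of 53.3 kcal/mol for the (methoxycarbonyl)methyl member; at 1.0 kcal/mol apart the two are too close to call.

The barriers at B3LYP-D3(BJ)/def2-TZVP are 51.8 kcal/mol for the phenyl member and 50.3 kcal/mol for the (methoxycarbonyl)methyl member; the gap is 1.5 kcal/mol, and the lower barrier is the (methoxycarbonyl)methyl member's.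

The barriers move by -2.5 kcal/mol for the phenyl member and by -3.0 kcal/mol for the (methoxycarbonyl)methyl member between B3LYP-D3(BJ)/def2-SVP and B3LYP-D3(BJ)/def2-TZVP; the (methoxycarbonyl)methyl member's barrier less the phenyl member's makes a gap of -1.0 kcal/mol before the change and of -1.5 kcal/mol after, a move of 0.5 kcal/mol.

With 86 pairs of 41 reactions of this class counted, 2.5 kcal/mol is the median size of a barrier's move and 0.1 kcal/mol that of a gap's; eight of ten gaps move by 0.4 kcal/mol or less; where the gap is called at B3LYP-D3(BJ)/def2-SVP, in 29 pairs, the order holds at B3LYP-D3(BJ)/def2-TZVP in 26, turns in none and is too close to call in 3; this pair is among those counted.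

Turning to a further pair of the class, the estimate of the gap at B3LYP-D3(BJ)/def2-TZVP is the gap at B3LYP-D3(BJ)/def2-SVP, to within 0.4 kcal/mol in eight cases of ten; the barriers themselves move at least twice as far: 2.5 kcal/mol in the median against 0.1 kcal/mol; how true either level is lies outside these numbers.

The gap of this pair moves by 0.5 kcal/mol, which lies beyond the 0.4 kcal/mol of eight in ten; and an order that cannot be called at B3LYP-D3(BJ)/def2-SVP is called at B3LYP-D3(BJ)/def2-TZVP: the lower barrier is the (methoxycarbonyl)methyl member's.

How often such an estimate holds was counted on some computed cases of the class; for further cases it may hold less often.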